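Two bonds have to break in `CC[O:6][C@@:4]1(CCOC)[N:9]=[N:7]1>>CC[O:6][C:4]CCOC.[N:9]#[N:7]`: C4-N9 and C4-N7. No new bond between separate atoms is drawn on the right-hand side. The step drawn here, read from left to right, is a loss of dinitrogen from a diazirine to a carbene.

Read the left side atom by atom. The starting molecule, `CC[O:6][C:4]1(CCOC)[N:9]=[N:7]1`, holds a three-membered ring of one carbon and two nitrogens. C4 is that carbon, and it also carries the ethoxy oxygen O6 and a two-carbon chain that ends in a methoxy group. N9 and N7 are joined to each other by a double bond, and each is joined to C4 by a single bond. On the right, N9 and N7 leave as `N#N`, now joined by a triple bond. C4 remains in `CC[O:6][C:4]CCOC`, with O6 and the chain as its neighbours.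

One saddle point can be quoted as several figures, all correct, and I want to know which one I am reading. What does it cost to get over the saddle point? From which energy is that cost counted? How much does the figure depend on the method used to work it out?

Before any figure, the terms: energies are given in electronic energy at ωB97M-V/def2-TZVP//B3LYP-D3(BJ)/def2-SVP in the gas phase and a barrier is counted from the reactant at its lowest located minimum, unless something else is named. The climb over the saddle point comes out as a barrier that comes to 31.8 kcal/mol above the reactant at its lowest located minimum, in electronic energy at ωB97M-V/def2-TZVP//B3LYP-D3(BJ)/def2-SVP in the gas phase.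

From where does that count start? One molecule falls apart here, so there are no two partners and no complex between them to choose from. The path has its own starting minimum, and for it the calculation finds a barrier that comes to 31.8 kcal/mol above the minimum at the reactant end of the path, in electronic energy at ωB97M-V/def2-TZVP//B3LYP-D3(BJ)/def2-SVP in the gas phase.

Now I hold the geometries fixed and swap only the method for the energy. On the geometries optimised at B3LYP-D3(BJ)/def2-SVP, the saddle point's and those of the minima on both sides, the barrier in electronic energy above the reactant at its lowest located minimum in the gas phase comes to 28.7 kcal/mol at B3LYP-D3(BJ)/def2-SVP, 34.6 kcal/mol at M06-2X/6-311+G(d,p), 35.5 kcal/mol at M06-2X/6-31G(d) and 31.8 kcal/mol at ωB97M-V/def2-TZVP. Two of those methods can be set directly against the one that produced the geometries. First, set against B3LYP-D3(BJ)/def2-SVP, M06-2X/6-311+G(d,p)//B3LYP-D3(BJ)/def2-SVP raises the barrier, counted from the reactant at its lowest located minimum, by 5.9 kcal/mol; both barriers are in electronic energy in the gas phase. Next, set against B3LYP-D3(BJ)/def2-SVP, M06-2X/6-31G(d)//B3LYP-D3(BJ)/def2-SVP raises the barrier, counted from the reactant at its lowest located minimum, by 6.8 kcal/mol; both barriers are in electronic energy in the gas phase.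

Where does the step lead? The path ends with a 6.6 kcal/mol reaction energy between the minima at the two ends of the path, in electronic energy at B3LYP-D3(BJ)/def2-SVP in the gas phase. The step carries a 2.5 kcal/mol reaction energy between the minima at the two ends of the path, in electronic energy at ωB97M-V/def2-TZVP//B3LYP-D3(BJ)/def2-SVP in the gas phase.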